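In `CC(C)(CC#N)[C:6]#[CH:4].C[BH:1]C>>CC(C)(CC#N)/[CH:6]=[CH:4]/[B:1](C)C`, the reacting alkyne carbons are C4, a terminal carbon, and C6, which stands next to a quaternary carbon. The step drawn here, read from left to right, is a hydroboration of an alkyne by a free monomeric borane, boron and hydrogen adding to one side over four centres.

What does each side hold? On the left stand two molecules. One is the alkyne `C#CC(C)(C)CC#N`, whose quaternary carbon bears two methyl groups and a methylene, and that methylene carries a cyano group. The other is dimethylborane, `C[BH:1]C`, in which B1 carries two methyl groups and H1. On the right stands one molecule, the alkenylborane `CB(C)/C=C/C(C)(C)CC#N`.

Which bonds are new on the product side? C4-B1 forms, and boron stands on the terminal carbon. C6-H1 forms, and the hydrogen that came from boron stands on the carbon beside the quaternary centre.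

Which bond is gone? B1-H1 breaks.

What becomes of the link between the two alkyne carbons? C4-C6, a triple bond in the alkyne, is a double bond in the product.

How does the drawn product place its groups across C4-C6? B1 and the quaternary carbon stand trans, and B1 and H1 stand cis.

Energies, geometries and harmonic frequencies alike come from B3LYP-D3(BJ)/def2-SVP, gas phase; the class is one in which two molecules become one; both reaction energies are differences between the separate, relaxed molecules of the two sides, product side less reactant side.

This step's reaction energy: -54.2 kcal/mol in electronic energy, -49.7 kcal/mol with zero-point energy; the correction is +4.5 kcal/mol.

Zero-point energy is what vibrations hold even at absolute zero; one molecule made from two has more vibrations than the two had together.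

Class aside, over 22,029 computed steps in which two molecules become one, none larger than 28 non-hydrogen atoms, the median of the corrections is +4.5 kcal/mol and four in five fall between +3.4 kcal/mol and +5.6 kcal/mol; where no class is known, add 4.5 kcal/mol to the electronic reaction energy and keep a margin of 1.1 kcal/mol. That margin comes from the classes counted, most of them cycloadditions, and holds less often outside them.

Among 104 counted steps of this class the median correction is +4.4 kcal/mol; +3.8 kcal/mol to +4.6 kcal/mol holds four in five; this step lies inside that range.

To estimate the reaction energy with zero-point energy of a further step of this class, add 4.4 kcal/mol to its electronic reaction energy and allow 0.6 kcal/mol, that range's farthest reach from its median; a margin here is on the correction alone, not on the reaction energy's own accuracy.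

For this step the coarser estimate, -49.7 kcal/mol, meets the computed value to the tenth.

By the class's median, -54.2 kcal/mol plus 4.4 kcal/mol, the estimate for this step is -49.8 kcal/mol: a gap of 0.1 kcal/mol to the computed -49.7 kcal/mol, inside the class's margin of 0.6 kcal/mol; here the coarser rule comes nearer.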